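Look at the board with me: `COC(=O)[C@@H]1C[C@@:4]2(C(=O)OC)[CH:5]=[CH:2][C@@H:6]1[O:8][C:1]2=O>>COC(=O)[C@@H]1C[C:4](C(=O)OC)=[CH:5][CH:2]=[CH:6]1.O=[C:1]=[O:8]`. The forecaster thought first of the lactone bridge leaving the ring as carbon dioxide, with both breaking bonds going at once. What can you read off the drawing yourself? C4 carries an ester group and is joined to C1, the carbonyl carbon of the lactone. C6 is joined to O8, the other end of that bridge, and C5 and C2 are the two alkene carbons that lie between C4 and C6. C4-C1 and C6-O8 break, C4-C5, C2-C6 and O8-C1 rise to double bonds, and C5-C2 drops to a single bond. As drawn, from left to right, this step is a retro-Diels-Alder loss of carbon dioxide from the bicyclic adduct of a 2-pyrone and an alkene.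

How long should the two breaking bonds be at the transition state? The forecaster reasoned that conjugation with the ester carbonyl would stabilise the character developing at C4, so C4-C1 should lengthen readily. The forecaster expected C6-O8 to stretch by a smaller fraction of its final separation, since it would start shorter and, the forecaster mistakenly thought, its oxygen would have to turn linear in carbon dioxide, where in fact the carbon is the linear centre. The two bonds were expected to reach roughly the same length. Where on the path should the saddle point lie? The forecaster argued that stable carbon dioxide and a conjugated diene would give a strong driving force. It concluded that the transition state should be central. And how high? The forecaster reasoned that the barrier would be the cost of losing two strong bonds from a bicyclic lactone.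

Now open the calculation. Take the carbon-carbon bond: the path runs from C4-C1 measuring 1.54 Å at the reactant end of the path to C4-C1 measuring 1.84 Å at the transition state. The forecast of 2.15 Å for C4-C1 came out 0.31 Å too long. What about the carbon-oxygen bond? Here the path runs from C6-O8 measuring 1.45 Å at the reactant end of the path to C6-O8 measuring 2.13 Å at the transition state. The forecast of 2.10 Å for C6-O8 came out 0.03 Å too short, which counts as a hit. But the guess that C6-O8 would stretch by a smaller fraction than C4-C1 did not hold.

Now for the bonding itself, where charges are IAO charges and bond orders are Wiberg bond orders in the IAO basis, at B3LYP-D3(BJ)/def2-SVP. Compare the two breaking bonds: the bond order of C4-C1 at the transition state, 0.55, is larger than that of C6-O8, 0.29. How much of the journey is done? C4-C1 has made 39% of its change in bond order at the transition state, and C6-O8 has made 68% of its change in bond order. The two breaking bonds have made 54% of their change in bond order on average. On the position of the saddle point: the blind forecast that the transition state would be central holds: the saddle point is central. Along the path C4-C1 lags behind C6-O8, and along the path the bonds change in one stage.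

You can follow the remaining bonds of the ring as well: the optimised structure has a bond order of 1.23 for C4-C5 at the transition state, a bond order of 1.40 for C2-C6 and a bond order of 1.48 for C5-C2. In the departing fragment you find a bond order of 1.50 for O8-C1. What do the charges do? The oxygen runs from -0.34 e on O8 at the reactant end of the path to -0.43 e on O8 at the transition state, and its carbon neighbour runs from 0.52 e on C1 at the reactant end of the path to 0.54 e on C1 at the transition state.

That leaves the energy. Note how it is counted: barriers are counted from the minimum at the reactant end of the path; unless something else is named they are given in electronic energy, in the gas phase, at ωB97X-D/def2-SVP//B3LYP-D3(BJ)/def2-SVP. For the whole step the calculation has a reaction energy in electronic energy between the minima at the two ends of the path at ωB97X-D/def2-SVP//B3LYP-D3(BJ)/def2-SVP in the gas phase that comes to -11.0 kcal/mol. The climb itself comes out as a 35.9 kcal/mol barrier in electronic energy above the minimum at the reactant end of the path at ωB97X-D/def2-SVP//B3LYP-D3(BJ)/def2-SVP in the gas phase. The blind forecast of 33.0 kcal/mol for the barrier in electronic energy above the minimum at the reactant end of the path at ωB97X-D/def2-SVP//B3LYP-D3(BJ)/def2-SVP in the gas phase came out 2.9 kcal/mol too low.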